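Look at what is drawn: `C(C)N(c1c(c(n([n:4]c1)C)=O)OCC)CC.C=C[CH2:2][Br:5]>>c1(N(CC)CC)c[n+:4](n(c(c1OCC)=O)C)[CH2:2]C=C.[Br-:5]`. On the left you have a six-membered ring with two adjacent nitrogens. What sits on N4? It carries no substituent, and its ring neighbours are a carbon bearing only hydrogen and the nitrogen bearing the methyl group. One atom further out, that hydrogen-bearing carbon is joined to the carbon with the diethylamino group, and the methylated nitrogen is joined to the carbonyl carbon. The ethoxy group stands on the ring carbon between those two. And the other partner? In the allyl bromide, C2 is a methylene carbon holding Br5 and a vinyl group.

What must change? N4-C2 forms and C2-Br5 breaks. On the right, N4 bears the allyl group and a formal positive charge, and Br5 stands as bromide. In kind, the step is an SN2 attack on an alkyl halide by a pyridine-type ring nitrogen.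

So you have three questions. How far has each bond changed at the saddle point? Which partner gives up charge? How high does the barrier lie?

Begin with the two outer pictures: the computation finds C2-Br5 of length 1.96 Å at the reactant end of the path, and N4-C2 at 1.48 Å in the path's last minimum. Now the picture between them: the optimised structure has N4-C2 of length 1.87 Å and C2-Br5 at 2.62 Å in the transition state. How do the three reacting atoms line up? You find N4-C2-Br5 at 167° at the saddle point.

How far has each bond changed? A word on terms: charges and Wiberg bond orders were computed with GFN2-xTB. For the two bonds you get a bond order of 0.41 for N4-C2 at the saddle and a bond order of 0.41 for C2-Br5.

Which way does charge go? The substrate has given up charge at the saddle point, and the allyl bromide has taken up charge at the saddle point.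

That leaves the height. The source of both geometries and energies is OrbMol v2 (a neural network potential). Now the energy: values are gas-phase electronic energy, measured from the complex of both partners, unless said otherwise. This step has a 38.6 kcal/mol barrier. The path was traced from a single starting conformer. The potential was fitted to ωB97M-V/def2-TZVPD.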